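Start with what you can read off the drawing, `O=[C:3]1[CH2:8][C@:5](c2ccoc2)(C(F)(F)F)[O:2]1>>O=[C:3]=[O:2].FC(F)(F)[C:5](c1ccoc1)=[CH2:8]`, and look at what sits on the reacting atoms. As drawn, from left to right, this step is a loss of carbon dioxide from a beta-lactone ([2+2] cycloreversion to an alkene). What is the reactant? It holds a four-membered ring of C3, C8, C5 and O2. C3 is the carbonyl carbon: it carries a doubly bonded oxygen outside the ring and is also bonded to the ring oxygen O2. C8 is a methylene carbon between C3 and C5. C5 is the stereocentre of the drawing, and it bears two groups outside the ring: a trifluoromethyl group and a furan ring, joined through the carbon next but one to the furan oxygen. And the products? One is carbon dioxide, built from C3, O2 and the carbonyl oxygen. The other is an alkene, with C8 as its methylene end and C5 as its other end. Which bonds change? C8-C3 breaks and C5-O2 breaks. C8-C5 rises to a double bond, and O2-C3 rises to a double bond. Barriers are heights above the reactant at its lowest located minimum; a solvent model enters by single points alone, on the geometries optimised in the gas phase; all barriers rest on electronic energies from B3LYP-D3(BJ)/def2-SVP. This step has a barrier of 33.7 kcal/mol in the gas phase and one of 30.8 kcal/mol in a conductor-like polarizable continuum model of toluene; the shift with the change of medium is -2.9 kcal/mol. Taking the 172 counted steps of the class together, the shifts centre on a median of -2.1 kcal/mol, with eight of ten inside -3.5 kcal/mol to -0.3 kcal/mol; this step belongs to those counted and lies within that span. For a further step that belongs to this class, to get the barrier in the conductor-like model of toluene, take 2.1 kcal/mol off the one in the gas phase; the margin that goes with the estimate is 1.8 kcal/mol (so far does the span reach from its median); the margin is on the shift alone, not on how true the continuum model is; at 1.8 kcal/mol the margin is over half of the median's 2.1 kcal/mol: the rule says which way the barrier shifts rather than how far. This step's barrier by the rule is 33.7 kcal/mol less 2.1 kcal/mol, which is 31.6 kcal/mol, while the conductor-like model of toluene gives 30.8 kcal/mol; the two lie 0.8 kcal/mol apart, inside the margin; had nothing been taken off, 2.9 kcal/mol would lie between the two. This step's gas-phase barrier is better taken from ωB97M-V/def2-TZVP, which on the same geometries gives 41.8 kcal/mol.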